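`C[N+:4]([B-:5](F)(F)[CH2:2][C:6](c1cccc(Cl)c1)=[CH2:8])=[CH2:3]>>C[N:4]([B:5](F)F)[CH2:3][CH2:8][C:6](c1cccc(Cl)c1)=[CH2:2]`

`C[N+:4]([B-:5](F)(F)[CH2:2][C:6](c1c(F)c(F)c(F)c(F)c1F)=[CH2:8])=[CH2:3]>>C[N:4]([B:5](F)F)[CH2:3][CH2:8][C:6](c1c(F)c(F)c(F)c(F)c1F)=[CH2:2]`

The two reactions drawn here belong to one class: read from left to right, each is a transfer of the allyl group from boron to the imine carbon within the adduct of an allylborane with an imine, over a ring of six, giving an aminoborane.

Everything that reacts is the same in both reactions. Each reactant carries a formal positive charge on N4 and a formal negative charge on B5, and these two atoms are bonded to each other. N4 also bears a methyl group and is double-bonded to the methylene carbon C3. B5 also bears two fluorines and the methylene carbon C2. C2 is bonded to C6, and C6 is double-bonded to the terminal methylene carbon C8.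

In the same step, in both members, C8-C3 forms and C2-B5 breaks. N4-C3 drops to a single bond, C8-C6 drops to a single bond, and C6-C2 rises to a double bond.

The one group that differs stands on C6. In the 3-chlorophenyl member it is a 3-chlorophenyl ring, with its chlorine meta to the ring carbon attached to C6. In the pentafluorophenyl member it is a pentafluorophenyl ring, with a fluorine on each of the other five ring carbons. C6 belongs to neither the forming bond nor the breaking bond; it is bonded directly to C8 and to C2, and the group therefore sits next to an atom of each.

Each product is an open-chain aminoborane without formal charges. N4 carries the methyl group, B5 with its two fluorines, and C3, and the chain runs from C3 through C8 to C6. C6 keeps its ring and ends in the methylene carbon C2.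

Each structure is the one optimised in the gas phase, with the solvent model added by a single-point calculation; no lower barrier is named where the two lie within 1.0 kcal/mol; both members' barriers are counted from the reactant at its lowest located minimum; all barriers here are electronic energies from one level, B3LYP-D3(BJ)/def2-SVP.

In the gas phase, the 3-chlorophenyl member has a barrier of 3.9 kcal/mol and the pentafluorophenyl member one of 7.1 kcal/mol; the 3-chlorophenyl member's is the lower by 3.2 kcal/mol.

For the 3-chlorophenyl member the barrier in a conductor-like polarizable continuum model of acetonitrile is 5.9 kcal/mol, for the pentafluorophenyl member it is 9.2 kcal/mol; between the two lies a gap of 3.3 kcal/mol, the 3-chlorophenyl member being the lower.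

Going from the gas phase to the conductor-like model of acetonitrile, the barrier of the 3-chlorophenyl member moves by +2.0 kcal/mol, that of the pentafluorophenyl member by +2.1 kcal/mol; the gap between the two, counted as the pentafluorophenyl member's barrier less the 3-chlorophenyl member's, changes from +3.2 kcal/mol to +3.3 kcal/mol, by 0.1 kcal/mol.

Among 101 counted pairs that 97 reactions of the class form, a single barrier moves by a median of 2.2 kcal/mol, the gap of a pair by a median of 0.5 kcal/mol, signs left aside; eight of ten gaps stay within 1.0 kcal/mol; among the 71 pairs with a called gap in the gas phase the order is the same in the conductor-like model of acetonitrile for 61, the other way round for none and too close to call for 10; the count takes in this pair too.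

Should a further pair of this class come up, the gap in the gas phase carries over to the conductor-like model of acetonitrile as it is, within 1.0 kcal/mol in eight cases of ten; a single barrier is another matter: its median move, 2.2 kcal/mol, is at least twice the gap's, 0.5 kcal/mol; how true the continuum model is lies outside these numbers.

Worked on this pair: a move of 0.1 kcal/mol, within the allowance of 1.0 kcal/mol; the pair's order holds: the 3-chlorophenyl member has the lower barrier in the gas phase and in the conductor-like model of acetonitrile.

How often such an estimate holds was counted on some computed cases of the class; for further cases it may hold less often.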